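The forecaster could see the drawn structures, the bonds that change, the level and the medium; it could see no energy, no length and no bond order. The reactant is `C=CO[C@H](C=C)O[Si](C)(C)C`, the product `C[Si](C)(C)O/C=C/CCC=O`, and with labels the step reads `C[Si](C)(C)O[C@H:7]([O:5][CH:2]=[CH2:4])[CH:8]=[CH2:3]>>C[Si](C)(C)O/[CH:7]=[CH:8]/[CH2:3][CH2:4][CH:2]=[O:5]`. C7 carries two oxygen atoms: O5, which leads on to the vinyl group of C2 and C4, and the oxygen of the trimethylsilyloxy group. C7 is also joined to C8, which is doubly bonded to C3. The chain C4, C2, O5, C7, C8, C3 can therefore fold into a ring of six reacting atoms. In the step C4-C3 forms and O5-C7 breaks. C2-O5 rises to a double bond, which gives the aldehyde. C7-C8 rises to a double bond, which leaves the silyloxy group on an alkene carbon. C4-C2 drops to a single bond. C8-C3 drops to a single bond.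

The forecaster reasoned from the silyloxy oxygen on C7. It reasoned that a lone pair on that oxygen should steady the positive charge that would develop on C7 as its bond to O5 stretches. It thought as well that the product should profit from the new enol ether. Both effects were expected to bring the barrier down relative to the rearrangement without such a substituent. The forecaster argued further that the same oxygen should make the transition state dissociative in character. The breaking bond was expected to be clearly stretched, while the forming bond was expected to be still long, since bond making should trail bond breaking when the carbon that is left is stabilised. Finally, the forecaster judged that the reaction should be strongly exergonic, and it concluded that the transition state would lie on the reactant side of the path.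

The optimised saddle point is a chair of the six reacting atoms, and the path has a single stage. The breaking bond begins with an O5-C7 distance of 1.44 Å at the reactant end of the path, and the saddle point has an O5-C7 distance of 2.01 Å at the transition state. On this bond, the forecast of 2.00 Å for O5-C7 is 0.01 Å shorter than the calculated value and counts as a hit. The forming bond shows a C4-C3 distance of 2.51 Å, on its way to a C4-C3 distance of 1.55 Å at the product end of the path. The blind forecast of 2.35 Å for C4-C3 at the transition state is 0.16 Å shorter than the calculated value.

How far has each bond come? A convention is needed here: by bond order is meant the Wiberg bond order in the IAO basis, by charge the IAO charge, at B3LYP-D3(BJ)/def2-SVP. The calculation finds an O5-C7 bond order of 0.34 at the transition state and a C4-C3 bond order of 0.23. Expressed as progress, O5-C7 stands at 62% of its change in bond order, whereas C4-C3 stands at 24% of its change in bond order. In the sequence of events, along the path C4-C3 lags behind O5-C7. The four remaining bonds of the ring stand between single and double: the vinyl ether side has a C2-O5 bond order of 1.37 at the transition state and a C4-C2 bond order of 1.57. The allyl side has a C7-C8 bond order of 1.27 and a C8-C3 bond order of 1.63. The ring as a whole has a synchronicity of 0.56 at the transition state, and on average the two forming and breaking bonds stand at 43% of their change in bond order at the transition state. As to where the saddle point lies along the path, the blind forecast that the transition state would be early does not hold: the saddle point is central.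

The energies remain, and their convention comes with them: barriers are counted from the minimum at the reactant end of the path; unless something else is named they are given in free energy (harmonic, 1 atm), in the gas phase, at ωB97X-D/def2-TZVP//B3LYP-D3(BJ)/def2-SVP. Between the two ends the computed path has a reaction energy of -15.9 kcal/mol in free energy (harmonic, 1 atm) between the minima at the two ends of the path at ωB97X-D/def2-TZVP//B3LYP-D3(BJ)/def2-SVP in the gas phase. The climb to the chair comes out as a barrier of 28.4 kcal/mol in free energy (harmonic, 1 atm) above the minimum at the reactant end of the path at ωB97X-D/def2-TZVP//B3LYP-D3(BJ)/def2-SVP in the gas phase. For this height, the blind forecast of 23.0 kcal/mol for the barrier in free energy (harmonic, 1 atm) above the minimum at the reactant end of the path at ωB97X-D/def2-TZVP//B3LYP-D3(BJ)/def2-SVP in the gas phase lies 5.4 kcal/mol under the calculated value.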